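`C[S:3][O:2][CH2:5][C:7]#[C:9]c1ccccc1`

A methyl group sits on S3 and a phenyl ring sits on C9 in the reaction as drawn, `C[S:3][O:2][CH2:5][C:7]#[C:9]c1ccccc1>>C[S@:3](=[O:2])[C:9](c1ccccc1)=[C:7]=[CH2:5]`. As drawn, from left to right, this step is a [2,3]-sigmatropic rearrangement of a propargylic sulfenate to an allenyl sulfoxide.

The left side is an open chain in which S3 holds O2 by a single bond, and O2 is bonded to the methylene carbon C5. C5 is bonded in turn to C7, and a triple bond joins C7 to C9. The right side is a sulfoxide and an allene in one molecule, with the sulfur bonded directly to one end of the allene. That end is C9, C7 stands in the middle, and C5 is the methylene end. The new bond is C9-S3, which joins the sulfur to the phenyl-bearing carbon. C5-O2 breaks, leaving O2 bonded to S3 alone. O2-S3 rises to a double bond, C7-C5 rises to a double bond, and C9-C7 goes from a triple to a double bond. In the product, C9 has three partners: the phenyl ring, S3 and C7. S3 also has three partners, namely the methyl group, O2 and C9, and it is drawn with a defined configuration. The five atoms S3, O2, C5, C7 and C9 make up the ring of the transition state.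

The comparison is of electronic energies in the gas phase; both levels are run on one set of geometries, from B3LYP-D3(BJ)/def2-SVP; reaction energies are differences between the reactant and the product, each at its lowest located minimum. At M06-2X/def2-TZVP this step's reaction energy is 1.6 kcal/mol; at ωB97M-V/def2-TZVP it is -1.6 kcal/mol: a shift of -3.2 kcal/mol; the two levels give the reaction energy opposite signs. Over 138 counted steps of this class, the shift has a median of -2.6 kcal/mol, eight of ten from -3.4 kcal/mol to -1.9 kcal/mol; this step is not among those counted; it lies inside that span. On a further step of the class, the reaction energy at ωB97M-V/def2-TZVP is estimated as the one at M06-2X/def2-TZVP less 2.6 kcal/mol, give or take 0.8 kcal/mol, that span's farthest reach from its median; what the margin covers is the shift's spread among the counted steps, not the error of either level. For this step the rule yields 1.6 kcal/mol less 2.6 kcal/mol, that is -1.0 kcal/mol, where ωB97M-V/def2-TZVP gives -1.6 kcal/mol; the two values lie 0.6 kcal/mol apart, inside the margin; the rule aside, 3.2 kcal/mol separates the value at M06-2X/def2-TZVP from the value at ωB97M-V/def2-TZVP.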